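The forecaster had the structures, the bonds that change, the level and the medium. It had no energy, no length and no bond order from the calculation. The step as drawn is `CC(=O)[CH:6]=[N+:5]=[N-:7].CCC[C:8]#[C:4]C>>CCC[C:8]1=[C:4](C)[C@H:6](C(C)=O)[N:5]=[N:7]1`.

The step drawn here, read from left to right, is a 1,3-dipolar cycloaddition of a diazo compound to an alkyne.

Partner A is `CC(=O)[CH:6]=[N+:5]=[N-:7]`, which bears N5, C6 and N7, and partner B is `C[C:4]#[C:8]CCC`, which bears C4 and C8. In partner A, C6 carries an acetyl group and a hydrogen, and N5 stands between C6 and N7. In partner B, C4 carries a methyl group and C8 a propyl group. The bonds C6-C4 and N7-C8 form. The product holds a five-membered ring of C4, C6, N5, N7 and C8, with C4-C8 and N5-N7 drawn double and C6-N5 drawn single.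

How high should the barrier be? The forecaster reasoned that the acetyl group would draw electron density off C6 by conjugation and make C6 less nucleophilic. It reasoned that this would raise the barrier above that of a simple diazo compound. The forecaster thought that the methyl and propyl groups would give no strong electronic bias toward a fast reaction. The forecaster judged the s-trans arrangement of the acetyl group to be a little less favourable than the alternative.

What should the transition state look like? The forecaster reasoned that C6 was the more nucleophilic end of the diazo unit, so C6-C4 should be the more developed of the two forming bonds. The forecaster assumed a strongly exothermic step, so the transition state should come early on the path, with both forming bonds still long.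

From here on the calculation speaks. For all that comes next, energies are given in enthalpy at ωB97M-V/def2-TZVP//B3LYP-D3(BJ)/def2-SVP in the gas phase and a barrier is counted from the separated molecules, unless something else is named.

Which pair of frontier orbitals lies closer? The gap from the HOMO of partner B to the LUMO of partner A at B3LYP-D3(BJ)/def2-SVP, 4.6 eV, is smaller than the gap from the HOMO of partner A to the LUMO of partner B at B3LYP-D3(BJ)/def2-SVP, 8.0 eV.

What does it cost to bring the two partners into the shape of the saddle point, and what comes back once they interact? The 22.2 kcal/mol of electronic energy to distort partner A, the 12.3 kcal/mol of electronic energy to distort partner B and the electronic interaction energy of -18.5 kcal/mol between them add up to the barrier of 16.0 kcal/mol in electronic energy above the separated molecules at B3LYP-D3(BJ)/def2-SVP in the gas phase.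

That leaves the height of the climb in enthalpy. Level after level on the same structures (the saddle point and the minima on both sides, from B3LYP-D3(BJ)/def2-SVP), the barrier in enthalpy above the separated molecules in the gas phase reads 16.5 kcal/mol at B3LYP-D3(BJ)/def2-SVP, 22.9 kcal/mol at M06-2X/def2-TZVP, 18.7 kcal/mol at PBE0-D3(BJ)/def2-TZVP, 21.0 kcal/mol at ωB97X-D/6-311+G(d,p) and 20.6 kcal/mol at ωB97M-V/def2-TZVP. The blind forecast of 24.0 kcal/mol for the barrier in enthalpy above the separated molecules at ωB97M-V/def2-TZVP//B3LYP-D3(BJ)/def2-SVP in the gas phase proved 3.4 kcal/mol too high. The whole step comes with a -46.7 kcal/mol reaction energy between the separate, relaxed molecules of the two sides, in enthalpy at ωB97M-V/def2-TZVP//B3LYP-D3(BJ)/def2-SVP in the gas phase.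

How does the path run, and how long are the forming bonds at its top? The path has a single stage, and the saddle point has a single imaginary frequency of 450i cm-1. The carbon-carbon contact comes to C6-C4 measuring 2.28 Å at the transition state; the forecast of 2.25 Å for C6-C4 proved 0.03 Å too short, which counts as a hit. The nitrogen-carbon contact comes to N7-C8 measuring 2.20 Å; the forecast of 2.55 Å for N7-C8 proved 0.35 Å too long. The finished ring has C6-C4 measuring 1.50 Å at the product end of the path and N7-C8 measuring 1.43 Å.

One question remains, and it needs a measure of bonding. Here by bond order is meant the Wiberg bond order in the IAO basis, by charge the IAO charge, at B3LYP-D3(BJ)/def2-SVP. The saddle point has C6-C4 with a bond order of 0.29 at the transition state and N7-C8 with a bond order of 0.30. Within the partners it has C6-N5 with a bond order of 1.25, C4-C8 with a bond order of 2.45 and N5-N7 with a bond order of 2.27. On average the two forming bonds stand at 28% of their change in bond order. The blind forecast that the transition state would be early holds: this is an early transition state.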